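Which bonds have to be made and which broken in `N#C[C:2]([CH:3]=[CH2:7])=[CH2:4].O=[N+]([O-])[C:9]#[C:8]C(F)(F)F>>N#C[C:2]1=[CH:3][CH2:7][C:8](C(F)(F)F)=[C:9]([N+](=O)[O-])[CH2:4]1`? Two bonds form: C7-C8 and C4-C9. C7 and C4 are the two methylene ends of `[CH2:7]=[CH:3][C:2](=[CH2:4])C#N`, and C8 and C9 are the alkyne carbons of `O=[N+]([O-])[C:9]#[C:8]C(F)(F)F`, with the trifluoromethyl group on C8 and the nitro group on C9. No bond is drawn as breaking outright, but other bonds change their drawn order. C2-C4 and C7-C3 each drop to a single bond. C3-C2 rises to a double bond. C8-C9 is drawn triple on the left and double on the right. The product holds a ring of six carbons: C2, C3, C7, C8, C9 and C4. The step drawn here, read from left to right, is a Diels-Alder reaction with an alkyne as the dienophile.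

At the saddle point the reacting atoms form a ring of six atoms. That saddle point and the minima on both sides were optimised at B3LYP-D3(BJ)/def2-SVP in the gas phase, and each other level named below is a single point on those geometries. What has to be known? How far does each level stand from the geometry's own, and what is the barrier of this one saddle point at each of them?

What follows is electronic energy at B3LYP-D3(BJ)/def2-SVP in the gas phase, with each barrier counted from the separated molecules, wherever nothing else is named. Start with the dispersion term in the geometry's own level: what is it worth at this saddle point? At B3LYP-D3(BJ)/def2-SVP, in electronic energy, the D3(BJ) dispersion term lowers the barrier, counted from the separated molecules, by 8.5 kcal/mol. Now a change of basis set: what does that do? Set against B3LYP-D3(BJ)/def2-SVP, B3LYP-D3(BJ)/6-31G(d)//B3LYP-D3(BJ)/def2-SVP moves the barrier, counted from the separated molecules, by 0.8 kcal/mol: the two values count as about the same; both barriers are in electronic energy in the gas phase. Next a change of functional on the original basis set. Set against B3LYP-D3(BJ)/def2-SVP, ωB97X-D/def2-SVP//B3LYP-D3(BJ)/def2-SVP raises the barrier, counted from the separated molecules, by 4.1 kcal/mol; both barriers are in electronic energy in the gas phase. The remaining two differ from the geometry's own in functional and in basis set. Taking them in turn, set against B3LYP-D3(BJ)/def2-SVP, M06-2X/def2-TZVP//B3LYP-D3(BJ)/def2-SVP raises the barrier, counted from the separated molecules, by 5.5 kcal/mol; both barriers are in electronic energy in the gas phase. For the second of the pair, set against B3LYP-D3(BJ)/def2-SVP, ωB97M-V/def2-TZVP//B3LYP-D3(BJ)/def2-SVP raises the barrier, counted from the separated molecules, by 5.5 kcal/mol; both barriers are in electronic energy in the gas phase.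

Those are differences, and a reader still needs the barriers themselves. The geometry's own level yields a barrier of 5.9 kcal/mol at B3LYP-D3(BJ)/def2-SVP in the gas phase, in electronic energy, above the separated molecules. Removal of the dispersion term leaves a barrier of 14.4 kcal/mol at B3LYP/def2-SVP//B3LYP-D3(BJ)/def2-SVP in the gas phase, in electronic energy, above the separated molecules. The change of basis set brings a barrier of 5.1 kcal/mol at B3LYP-D3(BJ)/6-31G(d)//B3LYP-D3(BJ)/def2-SVP in the gas phase, in electronic energy, above the separated molecules. The change of functional brings a barrier of 10.0 kcal/mol at ωB97X-D/def2-SVP//B3LYP-D3(BJ)/def2-SVP in the gas phase, in electronic energy, above the separated molecules. Of the last pair, the calculation assigns the one a barrier of 11.4 kcal/mol at M06-2X/def2-TZVP//B3LYP-D3(BJ)/def2-SVP in the gas phase, in electronic energy, above the separated molecules and the other a barrier of 11.4 kcal/mol at ωB97M-V/def2-TZVP//B3LYP-D3(BJ)/def2-SVP in the gas phase, in electronic energy, above the separated molecules.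

One question remains: what separates the two ends of the step, the separate starting molecules and the ring? The geometry's own level yields a reaction energy of -86.4 kcal/mol at B3LYP-D3(BJ)/def2-SVP in the gas phase, in electronic energy, between the separate, relaxed molecules of the two sides. Removal of the dispersion term leaves a reaction energy of -78.2 kcal/mol at B3LYP/def2-SVP//B3LYP-D3(BJ)/def2-SVP in the gas phase, in electronic energy, between the separate, relaxed molecules of the two sides. The change of basis set brings a reaction energy of -85.8 kcal/mol at B3LYP-D3(BJ)/6-31G(d)//B3LYP-D3(BJ)/def2-SVP in the gas phase, in electronic energy, between the separate, relaxed molecules of the two sides. The change of functional brings a reaction energy of -92.7 kcal/mol at ωB97X-D/def2-SVP//B3LYP-D3(BJ)/def2-SVP in the gas phase, in electronic energy, between the separate, relaxed molecules of the two sides. The last pair opens with a reaction energy of -83.1 kcal/mol at M06-2X/def2-TZVP//B3LYP-D3(BJ)/def2-SVP in the gas phase, in electronic energy, between the separate, relaxed molecules of the two sides. It closes with a reaction energy of -85.0 kcal/mol at ωB97M-V/def2-TZVP//B3LYP-D3(BJ)/def2-SVP in the gas phase, in electronic energy, between the separate, relaxed molecules of the two sides.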